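Right, everyone, we start from the drawing and read the groups off it: `O=[C:8]=[CH:2]/[CH:6]=[C:5](/c1ccc(C(F)(F)F)cc1)[CH:3]=[CH2:9]>>O=[C:8]1[CH2:9][CH:3]=[C:5](c2ccc(C(F)(F)F)cc2)[CH:6]=[CH:2]1`. What stands at the two ends of the chain? At one end, C8 is the ketene carbon: it carries the oxygen by a double bond and is joined by another double bond to C2, which bears one hydrogen. At the other end you find C9, a methylene end, doubly bonded to C3. And in the middle? C5 bears the aryl ring, a phenyl ring with a trifluoromethyl group at the position opposite C5, and C5 has C6 and C3 as its neighbours in the chain. C6 and C3 each carry one hydrogen.

Now count with me: you have three carbon-carbon double bonds in a row, C8-C2, C6-C5 and C3-C9, with one single bond between each and the next. What can the two ends do? A bond from C8 to C9 closes the chain on itself. Walk round it: C8, C2, C6, C5, C3, C9 and back to C8, so the ring of the product has six members. The product as drawn is `O=[C:8]1[CH:2]=[CH:6][C:5](c2ccc(C(F)(F)F)cc2)=[CH:3][CH2:9]1`, with a ketone at C8, a methylene group at C9 and the aryl ring still on C5.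

Which bonds change? C8-C9 forms, and it is the one new bond. C2-C6 and C5-C3 rise to double bonds, while C8-C2, C6-C5 and C3-C9 drop to single bonds. The carbon-oxygen double bond stays as drawn, and no hydrogen moves: C9 has two hydrogens on both sides of the arrow.

How high is the barrier to this closure? Each number in a solvent rests on single points at the gas-phase geometries, in electronic energy at B3LYP-D3(BJ)/def2-SVP, and is set against the gas phase; the barrier is counted from the minimum at the reactant end of the path; up to 0.5 kcal/mol counts as about the same. The calculation finds for this step a barrier of 6.9 kcal/mol in the gas phase. In the conductor-like model acetonitrile lowers the barrier by 0.5 kcal/mol and toluene lowers it by 0.3 kcal/mol: both count as about the same as in the gas phase. In SMD acetonitrile lowers the barrier by 0.8 kcal/mol and toluene lowers it by 0.6 kcal/mol. Which of the two continuum models is used, the conductor-like one or SMD, moves the barrier by no more than 0.5 kcal/mol for either solvent. The charges are IAO charges. The labelled atoms are the chain carbons C8, C2, C6, C5, C3 and C9: at them C8-C9 forms, C2-C6 and C5-C3 rise to double bonds, and C8-C2, C6-C5 and C3-C9 drop to single bonds. The labelled atoms bear 0.11 e less charge, whatever its sign, at the transition state than at the reactant end of the path. Take 100 steps computed alike whose labelled atoms bear over 0.10 e less charge, signs aside, at the transition state: acetonitrile in the conductor-like model lowers the barrier in 31 of them, leaves it about the same in 36 and raises it in 33; this step is among the 36 with about the same barrier; in SMD acetonitrile lowers this step's barrier.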